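`[CH2:4]1[C@@H:3]([N:8]([CH2:1][CH2:5][C@H:7]1[Cl:6])[S:9](=O)(c1ccc(C)cc1)=O)[c:2]1ccccc1`

Look first at what hangs on the ring: a phenyl group joined through C2 to C3, a chlorine, Cl6, on C7, and on N8 a sulfonyl group, S9, carrying a tolyl ring.

`[CH2:4]1[C@@H:3]([N:8]([CH2:1][CH2:5][C@H:7]1[Cl:6])[S:9](=O)(c1ccc(C)cc1)=O)[c:2]1ccccc1`

What moves? The ring atoms C1, C5, C7, C4, C3 and N8 do the travelling, and the groups ride along. What happens here is a piperidine ring moving out of its chair. In the chair, Cl6 on C7 is axial, C2 on C3 is equatorial and S9 on N8 is equatorial. The origin of energies and coordinates is a neural network potential, OrbMol v2.

The forecaster looked at N8 and judged it flattened by the sulfonyl group, with torsions around it softer than in a plain saturated ring, and that put the barrier somewhat under the usual carbocyclic figure. The forecaster also judged the starting chair to be tense, with the phenyl group pressing against the sulfonyl oxygens and the tolyl group. Leaving the chair let the C2-C3-N8-S9 torsion open, and that relief was taken to lower both the barrier and the end energy. Cl6 seemed a mild matter, with only hydrogen contacts across the ring, eased a little by the motion and perhaps offset by a changed dipole alignment with the sulfonyl group. Starting from the usual gap between chair and twist-boat, the forecaster then subtracted for the relief at N8 and C3 and pictured the phenyl and tolyl groups rotating along the way.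

Where does the ring go? The two minima are a chair and a boat-like form. In the chair the total pucker of the ring is 0.56 Å, at the saddle point 0.56 Å, in the boat-like form 0.69 Å. The sum of the three bond angles at N8 is about 340° in the chair, 359° in the transition state and about 355° in the boat-like form.

And the cost? Barriers start from the starting form, in gas-phase electronic energy, unless noted. The ring pays a barrier of 5.6 kcal/mol in electronic energy. The path was followed from a single initial conformer. The same crossing costs a free energy barrier of 5.4 kcal/mol at 298 K (low modes treated after Grimme). Counted from the start, the final form is 1.9 kcal/mol higher in electronic energy. The free energy of the step at 298 K comes to 1.6 kcal/mol. The final form then faces 3.7 kcal/mol in electronic energy for the reverse step.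

Now the verdicts. For the barrier in electronic energy the forecast stood at 8.5 kcal/mol, 2.9 kcal/mol too high. For the end minus the start in electronic energy the guess was 3.5 kcal/mol, 1.6 kcal/mol too high. The potential was built to copy ωB97M-V/def2-TZVPD. Whether this chair is the lower of the two was not computed. The step stops before the inverted chair, which was not computed.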